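The diene `[CH2:9]=[CH:3][C:7](=[CH2:4])Br` carries a bromine atom on C7, and the aldehyde `[O:8]=[CH:6]Cc1ccoc1` carries a furylmethyl group on the carbonyl carbon C6. In the second member, the diene `C=CC(=C)C(C)=O` carries an acetyl group on the same atom, and the aldehyde stays unchanged. The bromo member runs as `Br[C:7]([CH:3]=[CH2:9])=[CH2:4].c1cc(C[CH:6]=[O:8])co1>>Br[C:7]1=[CH:3][CH2:9][O:8][C@@H:6](Cc2ccoc2)[CH2:4]1`. Two bonds form: C4-C6 joins one diene terminus to the carbonyl carbon, and C9-O8 joins the other terminus to the carbonyl oxygen. C4-C7, C3-C9 and C6-O8 each drop to a single bond, and C7-C3 rises to a double bond. The ring that closes has six atoms. C7 itself forms no new bond; it stands next to C4, which forms the bond to C6.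

The forecaster reasoned that an aldehyde carbonyl would want an electron-rich diene with a high-lying occupied orbital. It argued that the acetyl group would pull density out of the diene and lower that orbital. It reasoned that bromine would leave the diene closer to neutral. The forecaster pictured positive charge building on C9-C3-C7 at the transition state; it expected a lone pair on bromine to help carry that charge, while the acetyl carbonyl would make it costlier. The forecaster concluded that the bromo member should have the lower barrier; it guessed a figure for the gap too.

Here the level is ωB97M-V/def2-TZVP//B3LYP-D3(BJ)/def2-SVP in the gas phase, energies are told in electronic energy and a barrier is measured from the separated molecules, save where something else is named. The blind forecast that the bromo member would have the lower barrier does not hold: the barrier in electronic energy above the separated molecules at ωB97M-V/def2-TZVP//B3LYP-D3(BJ)/def2-SVP in the gas phase for the acetyl member, 19.6 kcal/mol, is lower than that for the bromo member, 23.5 kcal/mol. On the size of the gap, the blind forecast of 2.5 kcal/mol for the gap by which the bromo member would lie below the other, both barriers taken in electronic energy above the separated molecules at ωB97M-V/def2-TZVP//B3LYP-D3(BJ)/def2-SVP in the gas phase, came out 6.4 kcal/mol too large. In the calculation, the barrier in electronic energy above the separated molecules at ωB97M-V/def2-TZVP//B3LYP-D3(BJ)/def2-SVP in the gas phase of the acetyl member lies 3.9 kcal/mol below that of the bromo member.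

The group on C7 stands next to C4. The bond to ask about next is C4-C6, and then C9-O8. Bond orders are Wiberg bond orders in the IAO basis, at B3LYP-D3(BJ)/def2-SVP. For these two bonds, the two members are about the same in the mean share of their change in bond order that the two forming bonds have made, the share of its change in bond order that C4-C6 has made and the share of its change in bond order that C9-O8 has made, all at the transition state. Within the acetyl member, at the transition state of the acetyl member, C9-O8 is less advanced than C4-C6. The evenness of the two bonds comes out in a single figure, and the synchronicity at the transition state of the bromo member, 0.88, is larger than that at the transition state of the acetyl member, 0.82. Along the path, the transition state is central in both members. At the end of the step, with the ring closed, the reaction energy in electronic energy between the separate, relaxed molecules of the two sides at ωB97M-V/def2-TZVP//B3LYP-D3(BJ)/def2-SVP in the gas phase for the acetyl member, -31.9 kcal/mol, is lower than that for the bromo member, -29.8 kcal/mol. Finally, the barrier in electronic energy above the separated molecules at B3LYP-D3(BJ)/def2-SVP in the gas phase for the acetyl member, 13.5 kcal/mol, is lower than that for the bromo member, 17.3 kcal/mol.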